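On first seeing the two structures, the forecaster thought of a ring closure in which both new bonds would be made in one go. Let me fix the names before we follow that thought: partner A is `[CH2:1]=[CH:6][C:2](=[CH2:4])C`, which bears C1, C2, C4 and C6, and partner B is `O=C1[CH:3]=[CH:9]CO1`, which bears C3 and C9. Read the drawing with me. C1 and C4 are the two outer carbons of the four-carbon chain of partner A, and C2 bears the methyl group. C3 and C9 are the two doubly bonded carbons in the five-membered ring of partner B, with C3 next to the carbonyl carbon. C1-C9 forms and C4-C3 forms. C6-C2 rises to a double bond, while C1-C6, C2-C4 and C3-C9 drop to single bonds.

How did the forecaster get from there to lengths? The forecaster reasoned that the ester group polarises partner B. It reasoned that C9 would carry the greater share of the empty orbital and that C3 would be the less electron-poor end. The forecaster concluded that C1-C9 should be the shorter of the two new bonds at the saddle point, and that C4-C3 should be the longer.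

And the height of the barrier? The forecaster judged that a ring-locked alkene with substituents on both carbons should be a moderately reactive partner. It also thought that this orientation would pair the methyl-enriched end C4 with the less electrophilic C3, which should cost a little extra.

What about the place of the saddle point? The forecaster argued that a strongly exothermic ring closure with long new bonds should have an early transition state.

Now you can turn to the calculation, geometry to begin with. The reacting atoms form a ring of six atoms, endo. The optimised saddle point has a C1-C9 distance of 2.17 Å at the transition state. On this contact, the forecast of 2.18 Å for C1-C9 is 0.01 Å longer than the calculated value and counts as a hit. The other contact shows a C4-C3 distance of 2.33 Å. The forecast of 2.32 Å for C4-C3 is 0.01 Å shorter than the calculated value and counts as a hit.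

How high is the climb? You need a convention for that: barriers are counted from the separated molecules; unless something else is named they are given in electronic energy, in the gas phase, at ωB97M-V/def2-TZVP//B3LYP-D3(BJ)/def2-SVP. The computed result is a 19.8 kcal/mol barrier in electronic energy above the separated molecules at ωB97M-V/def2-TZVP//B3LYP-D3(BJ)/def2-SVP in the gas phase. Set against that number, the blind forecast of 22.5 kcal/mol for the barrier in electronic energy above the separated molecules at ωB97M-V/def2-TZVP//B3LYP-D3(BJ)/def2-SVP in the gas phase lies 2.7 kcal/mol over the calculated value. On the far side of the saddle point the calculation finds a reaction energy of -44.3 kcal/mol in electronic energy between the separate, relaxed molecules of the two sides at ωB97M-V/def2-TZVP//B3LYP-D3(BJ)/def2-SVP in the gas phase.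

How far have the bonds come at the top? One definition is needed: by bond order is meant the Wiberg bond order in the IAO basis, by charge the IAO charge, at B3LYP-D3(BJ)/def2-SVP. For one contact, C1-C9 has covered 40% of the way to its product bond order at the transition state, and for its companion C4-C3 has covered 30% of the way to its product bond order. In the same measure, the two forming bonds have made 35% of their change in bond order on average. As to where that puts the saddle point on the path, the blind forecast that the transition state would be early holds: the transition state is early.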